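Exam question: for this step, what barrier does each level of theory give, and by how much does each single-point level shift it from the level at which the geometries were optimised?

In `Cl[C:8]#[N+:6][O-:1].CN(Cc1ccccc1)[C:5]#[N:4]>>CN(Cc1ccccc1)[c:5]1[o:1][n:6][c:8](Cl)[n:4]1`, chlorine sits on C8, and C8 is triple-bonded to N6, which carries a positive formal charge and bears O1 with a negative one. In the partner, a nitrogen with a methyl and a benzyl group sits on C5, and C5 is triple-bonded to N4.

As drawn, from left to right, this step is a 1,3-dipolar cycloaddition of a nitrile oxide to a cyano group.

Two bonds form: C8-N4 joins the chlorine-bearing carbon to the cyano nitrogen, and O1-C5 joins the oxygen to the cyano carbon. The chlorine on C8 and the nitrogen with its methyl and benzyl groups on C5 stay in place, and the product holds a five-membered ring of C5, O1, N6, C8 and N4. At the saddle point the reacting atoms form a ring of five atoms.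

The saddle point and the minima on both sides were optimised at B3LYP-D3(BJ)/def2-SVP, and every other level here is a single point on those geometries. What does taking the single points at M06-2X/6-311+G(d,p) do to the barrier? What does ωB97X-D/def2-SVP do to it? How high is the barrier at each of the three levels? And what reaction energy does each level give?

Energies are given in electronic energy at B3LYP-D3(BJ)/def2-SVP in the gas phase and a barrier is counted from the separated molecules, unless something else is named.

The shifts come before the barriers themselves. With B3LYP-D3(BJ)/def2-SVP as the reference, M06-2X/6-311+G(d,p)//B3LYP-D3(BJ)/def2-SVP gives a barrier, counted from the separated molecules, that is 4.5 kcal/mol higher, in electronic energy in the gas phase. Next, with B3LYP-D3(BJ)/def2-SVP as the reference, ωB97X-D/def2-SVP//B3LYP-D3(BJ)/def2-SVP gives a barrier, counted from the separated molecules, that is 4.1 kcal/mol higher, in electronic energy in the gas phase.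

As for the barriers themselves, one set of structures, the saddle point and the minima on both sides as optimised at B3LYP-D3(BJ)/def2-SVP, gives a barrier in electronic energy above the separated molecules in the gas phase of 5.1 kcal/mol at B3LYP-D3(BJ)/def2-SVP, 9.6 kcal/mol at M06-2X/6-311+G(d,p) and 9.2 kcal/mol at ωB97X-D/def2-SVP.

For the whole step, the calculation finds a reaction energy of -74.5 kcal/mol between the separate, relaxed molecules of the two sides, in electronic energy at B3LYP-D3(BJ)/def2-SVP in the gas phase. The first single point gives a reaction energy of -77.3 kcal/mol between the separate, relaxed molecules of the two sides, in electronic energy at M06-2X/6-311+G(d,p)//B3LYP-D3(BJ)/def2-SVP in the gas phase. The second gives a reaction energy of -81.1 kcal/mol between the separate, relaxed molecules of the two sides, in electronic energy at ωB97X-D/def2-SVP//B3LYP-D3(BJ)/def2-SVP in the gas phase.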